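Let us put the structures on the board and read off what sits where. On one side we have `FC(F)C#[N+][S-]`, on the other `C=CSC`, and the reaction as drawn is `FC(F)[C:9]#[N+:2][S-:3].CS[CH:7]=[CH2:1]>>CS[C@@H:7]1[C:9](C(F)F)=[N:2][S:3][CH2:1]1`. The difluoromethyl group stands on C9, an atom that gains a bond. C7 carries the thiomethyl group, and C1 is the methylene end of the alkene. C9-C7 forms, S3-C1 forms, C9-N2 drops to a double bond, and C7-C1 drops to a single bond. The product `CS[C@H]1CSN=C1C(F)F` holds a five-membered ring. For the other member we take that same group off and put a hydrogen in its place, which gives `C#[N+][S-]` with the same alkene partner. The one change therefore sits directly on a reacting atom.

What might that change do? The forecaster reasoned that the thiomethyl group would push electron density into the alkene. From the structures one would expect the filled orbital of the alkene to meet the empty orbital of the dipole. The forecaster argued that the two fluorines should pull that empty orbital down and make C9 more electrophilic. It also thought that the group would cost something at C9, beside the substituted carbon C7. The forecaster judged that the electronic gain would outweigh this penalty. It expected the difluoromethyl member to have the lower barrier, and it guessed a size for the gap.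

Energies are given in electronic energy at ωB97M-V/def2-TZVP//B3LYP-D3(BJ)/def2-SVP in the gas phase, unless something else is named, and a barrier is counted from the separated molecules. On the direction, the blind forecast that the difluoromethyl member would have the lower barrier holds: the barrier in electronic energy above the separated molecules at ωB97M-V/def2-TZVP//B3LYP-D3(BJ)/def2-SVP in the gas phase for the difluoromethyl member, 7.3 kcal/mol, is lower than that for the hydrogen member, 10.7 kcal/mol. The blind forecast of 1.5 kcal/mol for the gap by which the difluoromethyl member would lie below the other, both barriers taken in electronic energy above the separated molecules at ωB97M-V/def2-TZVP//B3LYP-D3(BJ)/def2-SVP in the gas phase, came out 1.9 kcal/mol too small, which counts as a hit. Setting the two members side by side, the barrier in electronic energy above the separated molecules at ωB97M-V/def2-TZVP//B3LYP-D3(BJ)/def2-SVP in the gas phase of the difluoromethyl member lies 3.4 kcal/mol below that of the hydrogen member.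

Now we look at the two transition states. Charges are IAO charges and bond orders are Wiberg bond orders in the IAO basis, at B3LYP-D3(BJ)/def2-SVP. We begin with C9, the atom that carries the change, where the charge on C9 at the transition state of the hydrogen member, -0.04 e, is more negative than that at the transition state of the difluoromethyl member, 0.06 e. At the other terminus of the forming ring we ask the same of S3, and the charge on S3 at the transition state of the hydrogen member, 0.01 e, is more negative than that at the transition state of the difluoromethyl member, 0.04 e. What about the two forming bonds? C9-C7 and S3-C1 are about equally far along at the transition state of the hydrogen member. Where on the path do the saddle points sit? The transition state is early in both members. And what of the alkene carbons and the evenness of the bond changes? The two members are about the same in the mean share of their change in bond order that the two forming bonds have made, the charge on C7, the charge on C1 and the synchronicity, all at the transition state.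

Where does the step end? The reaction energy in electronic energy between the separate, relaxed molecules of the two sides at ωB97M-V/def2-TZVP//B3LYP-D3(BJ)/def2-SVP in the gas phase for the hydrogen member, -52.3 kcal/mol, is higher than that for the difluoromethyl member, -57.9 kcal/mol. Last, we turn to the level used for the geometries, where the barrier in electronic energy above the separated molecules at B3LYP-D3(BJ)/def2-SVP in the gas phase for the hydrogen member, 5.9 kcal/mol, is higher than that for the difluoromethyl member, 2.1 kcal/mol.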